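The question: how high is the barrier of this step, and what does that number depend on?

In `COC[N:5]=[N+:3]=[N-:8]` a methoxymethyl group sits on N5, with N5 at one end of the azide chain and N8 at the other. In `NC(=O)[CH:6]=[CH2:9]` a carboxamide group sits on C6, and C9 is a bare methylene end. The product as drawn is `COC[N:5]1[N:3]=[N:8][CH2:9][C@@H:6]1C(N)=O`: N5-C6 and N8-C9 form, C6-C9 and N3-N5 drop to single bonds, and a five-membered ring closes. As drawn, from left to right, this step is a 1,3-dipolar cycloaddition of an azide to an alkene.

From the structures one would expect the dominant orbital interaction to run from the azide to the alkene. The forecaster reasoned that the carboxamide group would lower the alkene's empty orbital. The forecaster expected a barrier typical of an alkyl azide adding to a moderately activated alkene. For the reaction energy the forecaster reasoned that two pi bonds were traded for two sigma bonds and a ring. It expected a clearly exothermic step tempered by the loss of the azide's stabilisation and by the cost of closing the partly saturated ring.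

Now to the energies: barriers are counted from the separated molecules; unless something else is named they are given in electronic energy, in the gas phase, at ωB97M-V/def2-TZVP//B3LYP-D3(BJ)/def2-SVP. The calculation has an 18.5 kcal/mol barrier in electronic energy above the separated molecules at ωB97M-V/def2-TZVP//B3LYP-D3(BJ)/def2-SVP in the gas phase. The blind forecast of 18.5 kcal/mol for the barrier in electronic energy above the separated molecules at ωB97M-V/def2-TZVP//B3LYP-D3(BJ)/def2-SVP in the gas phase came out exactly right, which counts as a hit.

Zero-point energy is the next kind, and with it the step shows a 20.0 kcal/mol barrier in electronic energy with zero-point energy above the separated molecules at ωB97M-V/def2-TZVP//B3LYP-D3(BJ)/def2-SVP in the gas phase. Enthalpy comes after that, with a 19.2 kcal/mol barrier in enthalpy above the separated molecules at ωB97M-V/def2-TZVP//B3LYP-D3(BJ)/def2-SVP in the gas phase. In free energy the step has a 33.4 kcal/mol barrier in free energy (harmonic, 1 atm) above the separated molecules at ωB97M-V/def2-TZVP//B3LYP-D3(BJ)/def2-SVP in the gas phase.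

The treatment of low modes after Grimme gives each vibration an entropy between that of a harmonic oscillator and that of a free rotor, and the softer the vibration, the closer to the rotor, while zero-point energy and enthalpy stay harmonic. With that treatment the calculation arrives at a 33.8 kcal/mol barrier in free energy (low modes after Grimme, 1 atm) above the separated molecules at ωB97M-V/def2-TZVP//B3LYP-D3(BJ)/def2-SVP in the gas phase.

The standard state is the remaining choice. For the harmonic treatment it leads to a 31.5 kcal/mol barrier in free energy (harmonic, 1 M) above the separated molecules at ωB97M-V/def2-TZVP//B3LYP-D3(BJ)/def2-SVP in the gas phase. For the treatment after Grimme the step has a 31.9 kcal/mol barrier in free energy (low modes after Grimme, 1 M) above the separated molecules at ωB97M-V/def2-TZVP//B3LYP-D3(BJ)/def2-SVP in the gas phase.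

The count can also begin at the complex that the two partners form. From there the calculation has a 21.4 kcal/mol barrier in electronic energy above the complex of the two partners at ωB97M-V/def2-TZVP//B3LYP-D3(BJ)/def2-SVP in the gas phase. The same zero yields a 23.5 kcal/mol barrier in free energy (low modes after Grimme, 1 M) above the complex of the two partners at ωB97M-V/def2-TZVP//B3LYP-D3(BJ)/def2-SVP in the gas phase.

Where does the step lead? The path ends with a reaction energy in electronic energy between the minima at the two ends of the path at ωB97M-V/def2-TZVP//B3LYP-D3(BJ)/def2-SVP in the gas phase that comes to -28.2 kcal/mol. The same path carries a reaction energy in electronic energy between the minima at the two ends of the path at B3LYP-D3(BJ)/def2-SVP in the gas phase that comes to -24.3 kcal/mol. The overall step comes with a reaction energy in electronic energy between the separate, relaxed molecules of the two sides at ωB97M-V/def2-TZVP//B3LYP-D3(BJ)/def2-SVP in the gas phase that comes to -32.8 kcal/mol. The blind forecast of -24.0 kcal/mol for the reaction energy in electronic energy between the separate, relaxed molecules of the two sides at ωB97M-V/def2-TZVP//B3LYP-D3(BJ)/def2-SVP in the gas phase came out 8.8 kcal/mol too high.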